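`C[C:6](=[C:4]=O)[C@H:9](C)N`

Which bonds have to be made and broken in this step, and how far is its barrier corrected, with what margin for a further step of the same sort?

The bonds to make and to break can be read from the labels on C4, C6 and C9 in `C[C:6](=[C:4]=O)[C@H:9](C)N>>C[C@H:6]1[C:4](=O)[C@:9]1(C)N`; H9 is the hydrogen that starts on C9. In this step a carbon-carbon bond forms, a carbon-hydrogen bond forms, a carbon-hydrogen bond breaks and a carbon-carbon double bond becomes a single bond; the steps of its class, steps that start from one molecule, taken from a public data set and computed anew, all share this pattern of bonds between the same elements. For the class it counts which bonds change and which of them share an atom, nothing else in the molecule; no member has more than 9 non-hydrogen atoms.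

Start with the bonds. C6-H9 forms and C9-H9 breaks, and the same hydrogen is the one involved in both. C9-C4 forms, and C6-C4 drops to a single bond, all in the same step.

Now the molecule that carries these changes. The reactant, `C[C:6](=[C:4]=O)[C@H:9](C)N`, is a ketene: C4 holds the oxygen by one double bond and C6 by a second double bond. C6 bears a methyl group and is singly bonded to C9. C9 is a stereocentre with four different neighbours: a methyl group, an amino group, H9 and C6.

At the saddle point the reacting atoms form a ring of four atoms.

The product, `C[C@H:6]1[C:4](=O)[C@:9]1(C)N`, is a cyclopropanone, and the new C9-C4 bond closes its ring of three carbons. C4 is now a ring ketone carbon, C6 bears the former H9 and a methyl group, and C9 bears a methyl group and an amino group. As drawn, C6 and C9 are both stereocentres.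

Measured from the minimum at the reactant end of the path, the two barriers share one level, B3LYP-D3(BJ)/def2-SVP, which also gave geometries and harmonic frequencies; the gas counts as ideal, 1 atm, 298.15 K; in this class one molecule passes through the saddle point. To the electronic barrier are added the changes in zero-point energy and thermal enthalpy and the entropy term, which is minus the temperature times the change in entropy. This step's barrier is 67.8 kcal/mol in electronic energy and 64.8 kcal/mol in free energy: a correction of -3.0 kcal/mol. In the 53 steps counted for this class the median correction is -3.0 kcal/mol, four in five from -4.1 kcal/mol to -1.1 kcal/mol; this step's correction lies inside that range. A margin of 1.9 kcal/mol around the electronic barrier less 3.0 kcal/mol took in at least four in five of these steps: keep it for a further step. Here: 67.8 kcal/mol less 3.0 kcal/mol leaves 64.8 kcal/mol, against 64.8 kcal/mol computed: 0.0 kcal/mol apart, inside the margin.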